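As drawn in `C[C@@H:7](C1CCCC1)[C:1](=O)[CH:8]=[N+:2]=[N-:4]>>C[C@@H:7](C1CCCC1)[CH:8]=[C:1]=O.[N:2]#[N:4]`, C7 bears a methyl group, a cyclopentyl group and one hydrogen, and its fourth bond goes to the carbonyl carbon C1. C1 carries the carbonyl oxygen and is bonded on its other side to C8. C8 bears one hydrogen and the diazo group, in which N2 has a formal positive charge and N4 a formal negative charge. The cyclopentyl group is a saturated ring of five carbons, attached through a single ring carbon, and none of its bonds stands among those that change. C7 is a stereocentre as drawn. The step drawn here, read from left to right, is a Wolff rearrangement. The reactant `C[C@H:7]([C:1](=O)[CH:8]=[N+:2]=[N-:4])C1CCCC1` is a diazo ketone: its carbonyl carbon C1 and its diazo carbon C8 are neighbours, and the nitrogen pair is attached to C8 through C8-N2. The products are two separate molecules, the ketene `C[C@H:7]([CH:8]=[C:1]=O)C1CCCC1` and dinitrogen `[N:2]#[N:4]`. Reading the two sides against each other, the carbon chain runs from C7 through C1 to C8 in the reactant and from C7 through C8 to C1 in the ketene. So C7 has changed its carbon neighbour: C7-C1 breaks and C7-C8 forms. C8-N2 breaks as well, and N2 and N4 depart as dinitrogen. That makes one bond that forms and two that break. Two further bonds change in order: C1-C8 rises to a double bond, and N2-N4 rises to a triple bond. In the ketene, C8 bears C7, its hydrogen and C1, while C1 bears only C8 and the oxygen, which it holds on both sides of the arrow. C7 keeps its methyl group, its cyclopentyl group and its hydrogen, and its chirality mark is written alike on both sides, with C8 in the place of C1. The formal charges of the diazo group are gone on the product side, where both the ketene and dinitrogen are drawn neutral. The path of this step joins the diazo ketone at one end to the ketene and dinitrogen at the other. Counted from the minimum at the reactant end of the path, the energies are electronic, at B3LYP-D3(BJ)/def2-SVP in the gas phase; how far a bond has come is measured by the share made of its change in Wiberg bond order from end to end of the path. 42.0 kcal/mol is the barrier, -23.7 kcal/mol the reaction energy. The saddle point has C7-C8 at 2.24 Å (bond order 0.17), C7-C1 at 1.61 Å (bond order 0.77) and C8-N2 at 2.09 Å (bond order 0.27). There the three forming and breaking bonds have come 39% of their way on the mean; in its class, 90 steps computed alike, the median is 40% and eight of ten lie between 39% and 41%: this step lies at the lower edge of that span. Of these steps the half with a reaction energy of -23.2 kcal/mol or under has its saddle points at a median of 40%, the other half at 40%: in this class the two halves do not part clearly; this step is of the more downhill half. Its class beside two others computed alike, in the order of their median reaction energies; each gives that median and the median of how far the bonds have come at the saddle points: an allylboration of an aldehyde, 67 steps: -36.4 kcal/mol, 38%; this step's class, 90 steps: -23.2 kcal/mol, 40%; a retro-Diels-Alder loss of an alkyne from a 7-oxanorbornadiene to a furan, 90 steps: +11.2 kcal/mol, 60%. On the same geometries the more reliable ωB97M-V/def2-TZVP gives this step a barrier of 33.7 kcal/mol and a reaction energy of -33.8 kcal/mol. At ωB97M-V/def2-TZVP the median reaction energy for this step's class would be about -33 kcal/mol in place of -23.2 kcal/mol.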